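Which bonds have to be made and broken in `CCC[CH2:2][C:7](=O)[N:6]=[N+:1]=[N-:5]>>CCC[CH2:2][N:6]=[C:7]=O.[N:1]#[N:5]`? The step drawn here, read from left to right, is a Curtius rearrangement. One bond has to be made, C2-N6, and two have to be broken, C2-C7 and N6-N1. The reactant is pentanoyl azide, a single molecule with no ring, and all three bonds concern atoms inside it. Its carbon chain is unbranched: an unlabelled propyl end is attached to the methylene carbon C2, which bears two hydrogens and is joined to the carbonyl carbon C7. C7 has three neighbours: C2, its oxygen, held by a double bond, and N6, held by a single bond. The azide group is the chain of three nitrogens N6, N1 and N5, drawn with a double bond N6-N1 and a double bond N1-N5. N1, the middle nitrogen, carries the positive formal charge, N5, the terminal nitrogen, carries the negative one, and N6 carries none. N6 has two neighbours, C7 and N1, and it has no bond to C2. The two atoms of the new bond, C2 and N6, are both neighbours of C7. C2 exchanges its neighbour C7 for N6; N6 gives up N1, takes C2 and keeps C7. Two molecules stand on the right, and neither has a formal charge. One is butyl isocyanate: C2 bears N6 in place of C7, C7-N6 rises to a double bond, and C7 keeps its oxygen, so it has two neighbours, each held by a double bond. The other is dinitrogen: N1-N5 rises to a triple bond, and N1 and N5 have no other neighbour. The propyl end, the two hydrogens on C2 and the carbon-oxygen double bond are drawn unchanged on both sides. Counted from the reactant at its lowest located minimum; in this class one molecule passes through the saddle point; all at B3LYP-D3(BJ)/def2-SVP, geometries and harmonic frequencies too, as an ideal gas at 298.15 K and 1 atm. Added here are the changes in zero-point energy and thermal enthalpy and the entropy term, which is minus the temperature times the change in entropy. The barrier goes from 36.5 kcal/mol in electronic energy to 32.9 kcal/mol in free energy: by -3.6 kcal/mol. One molecule keeps its translation and nearly all its rotation: the entropy term alone comes to -1.2 kcal/mol. Four in five of 220 counted reactions of the class show a correction from -4.9 kcal/mol to -3.1 kcal/mol, median -3.6 kcal/mol; here it lies inside that range. What to try on a further reaction of the class: take off 3.6 kcal/mol, allow a margin of 1.3 kcal/mol; at least four cases in five stayed inside that. Here: 36.5 kcal/mol less 3.6 kcal/mol leaves 32.9 kcal/mol, against 32.9 kcal/mol computed: 0.0 kcal/mol apart, inside the margin.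

How often such an estimate holds was counted on some computed cases of the class; for further cases it may hold less often.

This step's electronic barrier is better taken from ωB97M-V/def2-TZVP, which on the same geometries gives 27.8 kcal/mol.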